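`CC[C:3](C)=[N+:7]=[N-:4].C[C:1]#[CH:6]>>CC[C@@:3]1(C)[N:7]=[N:4][CH:6]=[C:1]1C`

`CC[C:3](C)=[N+:7]=[N-:4].CCO[C:1]#[CH:6]>>CCO[C:1]1=[CH:6][N:4]=[N:7][C@:3]1(C)CC`

Each of the two reactions drawn here, read from left to right, is a 1,3-dipolar cycloaddition of a diazo compound to an alkyne.

One group differs between the two drawings: C1 of the alkyne carries a methyl group in the methyl member and an ethoxy group, attached through its oxygen, in the ethoxy member. It sits directly on a reacting atom, as C1 gains a bond in both reactions. The diazo compound is identical in both: C3 bears an ethyl and a methyl group and is doubly bonded to the central nitrogen N7, which is doubly bonded to the terminal nitrogen N4, with a formal plus charge on N7 and a formal minus charge on N4. The alkyne is terminal: C1 and C6 share the triple bond, and C6 bears one hydrogen. Two bonds form, C3-C1 and N4-C6, joining the ends of the diazo chain to the ends of the triple bond. C3-N7 drops to a single bond and C1-C6 drops to a double bond; nothing breaks outright in the drawing. Both products are uncharged five-membered rings running C3, N7, N4, C6, C1, with a nitrogen-nitrogen double bond in the ring. C3 ends up as a stereocentre.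

Two barriers that lie 1.0 kcal/mol or less apart count as too close to call; each structure is the one optimised in the gas phase, with the solvent model added by a single-point calculation; the kind of energy and the level stay the same throughout: electronic energy, at B3LYP-D3(BJ)/def2-SVP; the zero of both barriers is the separated molecules.

The methyl member comes to a barrier of 12.0 kcal/mol in the gas phase, the ethoxy member to one of 7.2 kcal/mol: the ethoxy member has the lower barrier, by 4.8 kcal/mol.

The methyl member's barrier stands at 13.2 kcal/mol and the ethoxy member's at 9.3 kcal/mol in a conductor-like polarizable continuum model of acetonitrile: the two lie 3.9 kcal/mol apart, and the ethoxy member has the lower barrier.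

Set against the gas phase, the conductor-like model of acetonitrile moves the methyl member's barrier by +1.2 kcal/mol and the ethoxy member's by +2.1 kcal/mol; the ethoxy member's barrier less the methyl member's makes a gap of -4.8 kcal/mol before the change and of -3.9 kcal/mol after, a move of 0.9 kcal/mol.

Across 326 counted pairs of 312 reactions in this class, by size, the median move is 1.5 kcal/mol for a barrier and 0.6 kcal/mol for a gap, and eight gaps of ten move by 1.4 kcal/mol or less; among the 225 pairs with a called gap in the gas phase the order is the same in the conductor-like model of acetonitrile for 203, the other way round for 1 and too close to call for 21; this pair is one of those counted.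

When a further pair of the class is taken up, the gap in the gas phase stands for the gap in the conductor-like model of acetonitrile, give or take 1.4 kcal/mol in eight cases of ten; the barriers themselves move at least twice as far: 1.5 kcal/mol in the median against 0.6 kcal/mol; none of these numbers says how accurate the continuum model is.

This pair's own move of the gap, 0.9 kcal/mol, lies within the 1.4 kcal/mol that covers eight cases of ten; the ethoxy member has the lower barrier in the gas phase and in the conductor-like model of acetonitrile alike: the order holds.

How often such an estimate holds was counted on some computed cases of the class; for further cases it may hold less often.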